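All four members share one partner, `[CH2-:7]/[N+:2](C)=[CH:9]\C#N`, drawn with a formally negative methylene carbon, C7, and a formally positive nitrogen, N2. N2 carries a methyl group and is double-bonded to C9. C9 bears a cyano group. The reacting chain of this partner is therefore C7, N2, C9, with the cyano group on one of its ends and nothing but hydrogen on the other.

The second partner is a terminal alkene, in the trifluoromethyl member `[CH2:4]=[CH:8]C(F)(F)F`. C4 is the methylene end, and C8 carries the one group that varies. What has to happen can be read from `C/[N+:2]([CH2-:7])=[CH:9]/C#N.FC(F)(F)[CH:8]=[CH2:4]>>C[N:2]1[CH2:7][CH2:4][C@H:8](C(F)(F)F)[C@@H:9]1C#N`. C9-C8 forms and C7-C4 forms, and the drawn double bonds C8-C4 and N2-C9 each drop to a single bond. The product `CN1CC[C@H](C(F)(F)F)[C@@H]1C#N` is a five-membered ring made of one nitrogen and four carbons. In it the cyano-bearing carbon and the carbon with the variable group are neighbours.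

What differs from member to member? Only the group on C8. After the trifluoromethyl member come the methyl member with `[CH2:4]=[CH:8]C`, the tert-butyl member with `[CH2:4]=[CH:8]C(C)(C)C` and the nitro member with `[CH2:4]=[CH:8][N+](=O)[O-]`. The varied group sits directly on one atom of the new C9-C8 bond. It is one atom removed from C4. As drawn, three of the groups are attached to C8 through a carbon atom, and the nitro group is attached through nitrogen. Two of the carbon-attached groups hold only carbon and hydrogen, and the third holds three fluorine atoms.

What would one expect for the barriers from the structures alone? The forecaster reasoned that the ylide would act as the nucleophilic partner, and that it would pair best with an alkene whose empty orbital is pulled down by the group on C8. The forecaster judged the nitro group to be the strongest acceptor of the set, so it expected the smallest barrier there. The trifluoromethyl group was thought to withdraw only inductively and to take up more room than nitro, so it should come second. The forecaster thought that the methyl group would donate mildly, and that the orbital match would be poorer with it. The tert-butyl group was expected to donate about as much, and its size next to the forming C9-C8 bond should add a further cost.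

Before any energy is named, the convention: energies are given in electronic energy at ωB97M-V/def2-TZVP//B3LYP-D3(BJ)/def2-SVP in the gas phase, unless something else is named, and a barrier is counted from the separated molecules. The members are compared by their exo transition states, and the endo ones are left out. On the sequence of the four barriers, the blind forecast that the barriers would rise in the order the nitro member, the trifluoromethyl member, the methyl member and the tert-butyl member holds: in rising order of the barrier in electronic energy above the separated molecules at ωB97M-V/def2-TZVP//B3LYP-D3(BJ)/def2-SVP in the gas phase: the nitro member, -0.9 kcal/mol; the trifluoromethyl member, 2.2 kcal/mol; the methyl member, 3.4 kcal/mol; the tert-butyl member, 5.9 kcal/mol. The computed barriers span a range of 6.8 kcal/mol between the lowest and the highest value of the barrier in electronic energy above the separated molecules at ωB97M-V/def2-TZVP//B3LYP-D3(BJ)/def2-SVP in the gas phase in the series.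

How do the reaction energies of the four members compare? They come out as follows, in rising order of the reaction energy in electronic energy between the separate, relaxed molecules of the two sides at ωB97M-V/def2-TZVP//B3LYP-D3(BJ)/def2-SVP in the gas phase: the nitro member, -63.2 kcal/mol, and the trifluoromethyl member, -62.8 kcal/mol, and the methyl member, -62.6 kcal/mol, and the tert-butyl member, -62.5 kcal/mol, about the same.

Where along the path does the saddle point lie? In the optimised structures the transition state is early in all four members.

How long are the two new bonds at that point within one member? For the first member, C7-C4 at the transition state of the trifluoromethyl member, 2.33 Å, is shorter than C9-C8, 2.59 Å. For the member with nitrogen on C8, C7-C4 at the transition state of the nitro member, 2.34 Å, is shorter than C9-C8, 2.76 Å.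

Next, the bond that touches the varied group, across the series. The optimised saddle points give, in rising order of the length of C9-C8 at the transition state: the trifluoromethyl member, 2.59 Å, and the methyl member, 2.62 Å, about the same; the tert-butyl member, 2.66 Å; the nitro member, 2.76 Å. Does the C9-C8 distance go along with the barrier?

Among the four members, in three of the five pairs that differ in both, the lower barrier in electronic energy above the separated molecules at ωB97M-V/def2-TZVP//B3LYP-D3(BJ)/def2-SVP in the gas phase goes with the longer C9-C8 distance at the transition state, in the other two with the shorter: the two do not go one way together; in one further pair the barrier differs though that distance does not.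

The charges on the two atoms of that bond can be set side by side as well. Here bond orders are Wiberg bond orders in the IAO basis and charges are IAO charges, at B3LYP-D3(BJ)/def2-SVP. For the cyano-bearing carbon the members stand in rising order of the charge on C9 at the transition state: the tert-butyl member, -0.23 e, and the methyl member, -0.22 e, about the same; the nitro member, -0.19 e, and the trifluoromethyl member, -0.19 e, about the same. For the carbon with the varied group they stand in rising order of the charge on C8 at the transition state: the trifluoromethyl member, -0.22 e; the nitro member, -0.14 e, and the methyl member, -0.13 e, and the tert-butyl member, -0.13 e, about the same.

That leaves the other new bond, between the two methylene ends. Its values are, in rising order of the length of C7-C4 at the transition state: the tert-butyl member, 2.23 Å, and the methyl member, 2.26 Å, about the same; the trifluoromethyl member, 2.33 Å, and the nitro member, 2.34 Å, about the same. Does the C7-C4 distance go along with the barrier?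

Among the four members, in every pair that differs in both, the lower barrier in electronic energy above the separated molecules at ωB97M-V/def2-TZVP//B3LYP-D3(BJ)/def2-SVP in the gas phase goes with the longer C7-C4 distance at the transition state; in two further pairs the barrier differs though that distance does not.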